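Bonds to make and break in `CC(C)OC[CH2:9][C:3](=O)[CH:1]=[N+:4]=[N-:5]>>CC(C)OC[CH2:9][CH:1]=[C:3]=O.[N:4]#[N:5]`: C9-C1 forms, C9-C3 breaks, C1-N4 breaks. As drawn, from left to right, this step is a Wolff rearrangement.

The reactant is an open chain with a diazo ketone at one end and an isopropyl ether at the other. C3 is the carbonyl carbon, bonded to its oxygen, to C9 and to C1. C1 carries one hydrogen and the diazo unit, with N4 bonded to C1 and N5 at the end of the chain; N4 has a formal plus charge and N5 a formal minus charge. C9 is a methylene carbon. Its other bond runs to a second methylene carbon, which carries the ether oxygen, and that oxygen carries the isopropyl group. In the step, C9 passes from C3 to C1, carrying the rest of the chain with it. N4 and N5 leave as dinitrogen, a neutral molecule in which N4-N5 rises to a triple bond. C3-C1 rises to a double bond. The other product is a ketene: C3 has double bonds to C1 and to the oxygen, and C1 holds C9 and its one hydrogen.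

Barriers are told in electronic energy, at B3LYP-D3(BJ)/def2-SVP; a barrier is counted from the reactant at its lowest located minimum; no structure was relaxed in a solvent model: each such model acts on the gas-phase geometries as they are. For this step a barrier of 43.2 kcal/mol in a conductor-like polarizable continuum model of acetonitrile stands beside one of 43.9 kcal/mol in the SMD (solvation model based on density) continuum model of acetonitrile; that makes a shift of +0.7 kcal/mol. Taking the 110 counted steps of the class together, the median shift of the barrier is +0.6 kcal/mol; eight of ten lie between +0.3 kcal/mol and +0.8 kcal/mol; this step is one of the counted; it lies within that span. Turning to a further step of this class, the barrier in the SMD model of acetonitrile is estimated as the one in the conductor-like model of acetonitrile plus 0.6 kcal/mol; the margin on that is 0.3 kcal/mol, the span's greatest distance from the median; the margin takes up the spread of the shift: how near a continuum model comes to a real solvent is another matter. Carried out on this step, the rule gives 43.2 kcal/mol plus 0.6 kcal/mol, that is 43.8 kcal/mol; computed in the SMD model of acetonitrile, the barrier is 43.9 kcal/mol, and that leaves 0.1 kcal/mol, inside the margin; without the 0.6 kcal/mol of the rule the gap is 0.7 kcal/mol. On the same geometries the more reliable ωB97M-V/def2-TZVP puts this step's gas-phase barrier 11.1 kcal/mol lower than B3LYP-D3(BJ)/def2-SVP does.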